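`C[n:6]1[n:4][c:9](-c2ccc([N+](=O)[O-])cc2)[o:1][c:7]1=O`

A methyl group sits on N6 and a phenyl ring carrying a nitro group at its para position sits on C9, in the step drawn as `C[n:6]1[n:4][c:9](-c2ccc([N+](=O)[O-])cc2)[o:1][c:7]1=O>>C[N-:6][N+:4]#[C:9]c1ccc([N+](=O)[O-])cc1.O=[C:7]=[O:1]`.

The step drawn here, read from left to right, is a loss of carbon dioxide from a 1,3,4-oxadiazol-2(3H)-one to a nitrile imine.

What does the reactant look like around those atoms? It is a ring of five atoms, running N6, N4, C9, O1, C7 and back to N6. C7 lies between N6 and O1 and carries a carbonyl oxygen outside the ring, an atom without a label. C9 lies between N4 and O1, and the aryl group is its one substituent. N4 bears no substituent at all. The ring as a whole is neutral.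

Which bonds break? Two do, C9-O1 and N6-C7, and both belong to the ring. They stand apart from each other in it, with O1 and C7 on one side and N4 between C9 and N6 on the other. With both cut, the ring opens into two fragments, and no bond forms between atoms that were unbonded in the reactant.

What is new in the fragments? In `O=[C:7]=[O:1]`, C7-O1 rises to a double bond, and C7 now bears two double bonds to oxygen. In `C[N-:6][N+:4]#[C:9]c1ccc([N+](=O)[O-])cc1`, C9-N4 rises to a triple bond, N4 bears a formal positive charge, and N6 bears a formal negative charge beside its methyl group. The bond between N4 and N6 is drawn single on both sides. The nitro group takes no part in the changes as drawn.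

On geometries from B3LYP-D3(BJ)/def2-SVP throughout: electronic energies in the gas phase, with barriers from the reactant at its lowest located minimum.

61.3 kcal/mol at M06-2X/def2-TZVP, 62.7 kcal/mol at ωB97M-V/def2-TZVP: this step's barrier moves by +1.4 kcal/mol between the two. The 54 steps of its class computed alike show +0.7 kcal/mol in the median for that change, eight of ten between +0.5 kcal/mol and +1.4 kcal/mol: this step lies at the upper edge of that span. A next step of this class computed alike: its barrier at M06-2X/def2-TZVP plus the class's median, give or take 0.7 kcal/mol, is what to expect at ωB97M-V/def2-TZVP: it held in eight of ten or more of these steps. This step's own sum, 62.0 kcal/mol, misses its barrier at ωB97M-V/def2-TZVP by 0.7 kcal/mol: within the allowance; without the median added the miss is 1.4 kcal/mol; this step is itself among the 54 steps counted.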